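`c1c[c:1]([S@@+:5]([CH2-:8])[CH2:6][CH3:3])ccn1`

Three groups sit on the sulfur S5 of the reactant `[CH2-:8][S@@+:5]([CH2:6][CH3:3])[c:1]1ccncc1`: a pyridine ring, bonded through C1, the ring carbon para to the nitrogen; a methylene carbon, C8, drawn with the negative charge; and an ethyl group, bonded through its methylene carbon C6, whose methyl carbon C3 bears H3. S5 carries the positive charge. C8 and C3 share no bond: the link between them runs through S5 and C6. Drawn with its labels, the step is `c1c[c:1]([S@@+:5]([CH2-:8])[CH2:6][CH3:3])ccn1>>c1c[c:1]([S:5][CH3:8])ccn1.[CH2:6]=[CH2:3]`. As drawn, from left to right, this step is an alpha',beta elimination of a free sulfonium ylide over five centres, the ylide carbon taking the beta hydrogen, giving an alkene and a sulfide. H3 moves from C3 to C8: the H3-C8 bond forms and the H3-C3 bond breaks. The C6-S5 bond breaks in the same step, and C3-C6 rises to a double bond. The products are ethene, `[CH2:6]=[CH2:3]`, whose carbons C3 and C6 each bear two hydrogens, and the sulfide `[CH3:8][S:5][c:1]1ccncc1`, where C8 is a methyl carbon with the former H3 as its new third hydrogen and S5 carries no formal charge. Electronic energies in the gas phase, barriers from the reactant at its lowest located minimum; both levels on geometries from B3LYP-D3(BJ)/def2-SVP. From M06-2X/def2-TZVP to ωB97M-V/def2-TZVP this step's barrier goes from 19.4 kcal/mol to 20.6 kcal/mol: by +1.2 kcal/mol. Computed alike, 62 steps of its class show a median move of +1.0 kcal/mol; eight of ten moves range from +0.7 kcal/mol to +1.2 kcal/mol: this step lies at the upper edge of that span. For a next step computed alike expect the barrier at ωB97M-V/def2-TZVP within 0.3 kcal/mol of its barrier at M06-2X/def2-TZVP plus the class's median: for eight of ten or more of the counted steps the allowance was enough. Left as it stands, this step's 19.4 kcal/mol at M06-2X/def2-TZVP lies 1.2 kcal/mol from its barrier at ωB97M-V/def2-TZVP; the class's median added gives a sum of 20.4 kcal/mol, 0.2 kcal/mol away: within the allowance. The 62 steps counted include this step.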